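All the forecaster could see were the structures, the bonds that change, the level and the medium; what it could not see was any number from the calculation. The step it looked at is `COC(=O)Oc1cccc([C:3]#[N+:2][S-:9])c1.Cl[C:7]#[CH:5]>>COC(=O)Oc1cccc(-[c:3]2[n:2][s:9][cH:5][c:7]2Cl)c1`. As drawn, from left to right, this step is a 1,3-dipolar cycloaddition of a nitrile sulfide to an alkyne. Partner A is `COC(=O)Oc1cccc([C:3]#[N+:2][S-:9])c1`, which bears N2, C3 and S9, and partner B is `[CH:5]#[C:7]Cl`, which bears C5 and C7.

Reading the drawing, C3 in partner A carries the aryl ring with its methyl carbonate group, N2 sits between C3 and S9, and the formal charges stand on N2 and S9. In partner B, C7 carries the chlorine and C5 carries the hydrogen. Two bonds form, C3-C7 and S9-C5. The product has a five-membered ring with nitrogen and sulfur side by side.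

The forecaster reasoned that partner A would be fragile and eager to react. It mistakenly thought that a start from the complex would trim the barrier a little further; in electronic energy a bound complex lies below the separated partners, so counting from it raises the barrier. From these two points it inferred its figure for the barrier. The forecaster reasoned that a large sulfur with a long bond to carbon in the product should keep S9-C5 long at the transition state. The forecaster expected a tighter C3-C7 contact between two carbons, with the chlorinated C7 taking up the dipole carbon. The forecaster concluded that both distances would still be far from their final values and that the transition state would be early.

Now to the calculation, and the first thing I want to know is the height of the climb. Energies are given in electronic energy at ωB97X-D/def2-TZVP//B3LYP-D3(BJ)/def2-SVP in the gas phase, unless something else is named, and a barrier is counted from the complex of the two partners. The path has a single stage. The hurdle for closing the ring is a barrier in electronic energy above the complex of the two partners at ωB97X-D/def2-TZVP//B3LYP-D3(BJ)/def2-SVP in the gas phase that comes to 20.2 kcal/mol. The blind forecast of 13.0 kcal/mol for the barrier in electronic energy above the complex of the two partners at ωB97X-D/def2-TZVP//B3LYP-D3(BJ)/def2-SVP in the gas phase was 7.2 kcal/mol too low. For the step as a whole the calculation records a reaction energy of -82.8 kcal/mol in electronic energy between the minima at the two ends of the path at ωB97X-D/def2-TZVP//B3LYP-D3(BJ)/def2-SVP in the gas phase.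

Next come the two new bonds, taken one at a time. For the carbon-carbon bond the optimised structures have C3-C7 measuring 1.45 Å at the product end of the path and C3-C7 measuring 2.38 Å at the transition state. The forecast of 2.27 Å for C3-C7 was 0.11 Å too short, which counts as a hit. On the sulfur side the geometry shows S9-C5 measuring 1.72 Å at the product end of the path and S9-C5 measuring 2.66 Å at the transition state. The forecast of 2.58 Å for S9-C5 was 0.08 Å too short, which counts as a hit.

How much charge moves between the partners on the way up? The charges are IAO charges and the bond orders are of Wiberg's kind, in the IAO basis, at B3LYP-D3(BJ)/def2-SVP. Partner A has given up 0.09 e of charge at the transition state, and partner B has taken up 0.09 e of charge at the transition state. On the sulfur atom the path shows S9 with a charge of -0.10 e at the reactant end of the path and S9 with a charge of 0.06 e at the transition state.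

What remains is how far the bonding has moved at the top of the climb. The new bonds come with a C3-C7 bond order of 0.21 and an S9-C5 bond order of 0.25. The old multiple bonds show a C3-N2 bond order of 2.17 and a C7-C5 bond order of 2.56. Counted as progress, C3-C7 stands at 18% of its change in bond order, and S9-C5 stands at 21% of its change in bond order. On average the two forming bonds stand at 19% of their change in bond order. The blind forecast that the transition state would be early holds: the transition state is early.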